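The drawing to read is `COC(=O)C[C:8]#[N+:6][S-:5].CS[CH:2]=[CH2:1]>>COC(=O)C[C:8]1=[N:6][S:5][CH2:1][C@@H:2]1SC`. C8 carries a methylene that leads on to the methyl ester, N6 sits between C8 and S5 with a formal plus charge, and S5 is the bare end with a formal minus charge. On the alkene, C2 bears the methylthio group and C1 is a plain methylene end. The new bonds C8-C2 and S5-C1 form in the same step, C2-C1 drops to a single bond, and C8-N6 ends up drawn as a double bond. The product holds a five-membered ring.

As drawn, from left to right, this step is a 1,3-dipolar cycloaddition of a nitrile sulfide to an alkene.

The forecaster pictured the nitrile sulfide as a fragile, high-energy partner with a weakly held sulfur. It reasoned that trading two pi-type interactions for two sigma bonds and a stable ring should make the step strongly exothermic. For the barrier, the forecaster expected the alkene's highest occupied orbital to meet the dipole's lowest unoccupied orbital. It reasoned that the largest lobes on C1 and C8 would pair those two atoms. The forecaster judged the pairing of C8 with C2 to be the less favoured orientation. It thought such dipoles reacted easily, so this barrier should sit slightly above that of the other orientation.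

Now for energies: what follows is electronic energy at ωB97M-V/def2-TZVP on geometries from B3LYP-D3(BJ)/def2-SVP in the gas phase wherever nothing else is named, with each barrier counted from the separated molecules. The climb to the saddle point comes to a barrier of 9.2 kcal/mol in electronic energy above the separated molecules at ωB97M-V/def2-TZVP//B3LYP-D3(BJ)/def2-SVP in the gas phase. The blind forecast of 13.0 kcal/mol for the barrier in electronic energy above the separated molecules at ωB97M-V/def2-TZVP//B3LYP-D3(BJ)/def2-SVP in the gas phase came out 3.8 kcal/mol too high.

Next in line is a barrier of 10.1 kcal/mol in electronic energy with zero-point energy above the separated molecules at ωB97M-V/def2-TZVP//B3LYP-D3(BJ)/def2-SVP in the gas phase. Enthalpy brings a barrier of 9.7 kcal/mol in enthalpy above the separated molecules at ωB97M-V/def2-TZVP//B3LYP-D3(BJ)/def2-SVP in the gas phase. The harmonic free energy brings a barrier of 23.1 kcal/mol in free energy (harmonic, 1 atm) above the separated molecules at ωB97M-V/def2-TZVP//B3LYP-D3(BJ)/def2-SVP in the gas phase.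

The treatment of low modes after Grimme gives each vibration an entropy between that of a harmonic oscillator and that of a free rotor, the softer the vibration the closer to the rotor, while zero-point energy and enthalpy stay harmonic. With that treatment the calculation has a barrier of 23.8 kcal/mol in free energy (low modes after Grimme, 1 atm) above the separated molecules at ωB97M-V/def2-TZVP//B3LYP-D3(BJ)/def2-SVP in the gas phase. The other standard state brings a barrier of 21.2 kcal/mol in free energy (harmonic, 1 M) above the separated molecules at ωB97M-V/def2-TZVP//B3LYP-D3(BJ)/def2-SVP in the gas phase, alongside a barrier of 21.9 kcal/mol in free energy (low modes after Grimme, 1 M) above the separated molecules at ωB97M-V/def2-TZVP//B3LYP-D3(BJ)/def2-SVP in the gas phase.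

Now the starting point of the count. The minimum at the reactant end of the path offers a second zero, and from it the calculation has a barrier of 18.1 kcal/mol in electronic energy above the complex of the two partners at ωB97M-V/def2-TZVP//B3LYP-D3(BJ)/def2-SVP in the gas phase. The same start yields a barrier of 19.6 kcal/mol in free energy (harmonic, 1 atm) above the complex of the two partners at ωB97M-V/def2-TZVP//B3LYP-D3(BJ)/def2-SVP in the gas phase. Counted from the complex of the two partners the barrier in electronic energy at B3LYP-D3(BJ)/def2-SVP in the gas phase is 11.7 kcal/mol higher than counted from the separated molecules. Keep basis-set superposition in mind: with a double-zeta basis, partners that sit close use each other's basis functions, so the complex and the saddle point both come out a few kcal/mol too low relative to the separated molecules.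

The path ends at `COC(=O)CC1=NSC[C@@H]1SC`. This step has a reaction energy in electronic energy between the minima at the two ends of the path at ωB97M-V/def2-TZVP//B3LYP-D3(BJ)/def2-SVP in the gas phase that comes to -44.0 kcal/mol. The same two ends have a reaction energy in electronic energy between the minima at the two ends of the path at B3LYP-D3(BJ)/def2-SVP in the gas phase that comes to -35.6 kcal/mol. The step also has a reaction energy in electronic energy between the separate, relaxed molecules of the two sides at ωB97M-V/def2-TZVP//B3LYP-D3(BJ)/def2-SVP in the gas phase that comes to -54.7 kcal/mol. The blind forecast of -50.0 kcal/mol for the reaction energy in electronic energy between the separate, relaxed molecules of the two sides at ωB97M-V/def2-TZVP//B3LYP-D3(BJ)/def2-SVP in the gas phase came out 4.7 kcal/mol too high.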